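The trifluoromethyl member is drawn as `COC(=O)[C:5]1=[C:1](C(F)(F)F)[N:10](C)[C:6](=[O:3])[C:2]1=O>>COC(=O)[C:5](/[C:1](C(F)(F)F)=[N:10]/C)=[C:2]=O.[C-:6]#[O+:3]`, and the 2-chlorophenyl member as `COC(=O)[C:5]1=[C:1](c2ccccc2Cl)[N:10](C)[C:6](=[O:3])[C:2]1=[O:4]>>COC(=O)[C:5](/[C:1](c1ccccc1Cl)=[N:10]/C)=[C:2]=[O:4].[C-:6]#[O+:3]`.

Taken from left to right as drawn, the one reaction is a loss of carbon monoxide from a pyrrole-2,3-dione to an imidoylketene and so is the other.

The one change between the two drawings is the group on C1: a trifluoromethyl group in the trifluoromethyl member, a 2-chlorophenyl group in the 2-chlorophenyl member. On the left-hand side of each reaction stands a single molecule, a five-membered ring of one nitrogen and four carbons, with a methyl group on the nitrogen, a methyl ester on one ring carbon and two carbonyl groups on neighbouring ring carbons. On the right-hand side stand two molecules: an open-chain imidoylketene and carbon monoxide.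

Two bonds break, N10-C6 and C6-C2, and the ring is gone. C6 and O3 form the carbon monoxide, in which C6-O3 rises to a triple bond. In the open chain, N10-C1 rises to a double bond, C5-C1 drops to a single bond, and C2-C5 rises to a double bond. The chain runs from N10 by way of C1 and C5 to C2, which is the central carbon of the ketene.

On the left-hand side, the changed group sits on C1, an atom whose bonds to N10 and C5 both change. It is next to N10, one end of the broken N10-C6, while C6 and C2 lie further off. On the right-hand side it sits on C1 again, now the carbon of the double bond to N10, and next to C5.

Neither the level nor the medium changes: each number is a reaction energy at B3LYP-D3(BJ)/def2-SVP in the gas phase; structures are not part of the comparison: reactants and products are those of B3LYP-D3(BJ)/def2-SVP, and so are the harmonic frequencies; a reaction energy is, for both members, the difference between the separate, relaxed molecules of the two sides, left-hand side subtracted from right-hand side; which member has the lower, that is the more negative, reaction energy is said only for differences above 1.0 kcal/mol; a molecule's zero-point-corrected energy takes in, beside the electronic energy, the energy that its harmonic vibrations keep at absolute zero.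

The trifluoromethyl member's reaction energy in electronic energy amounts to 35.2 kcal/mol, the 2-chlorophenyl member's to 39.5 kcal/mol: a difference of 4.3 kcal/mol, and the trifluoromethyl member lies lower.

In the zero-point-corrected energy the reaction energy of the trifluoromethyl member is 30.6 kcal/mol and that of the 2-chlorophenyl member 34.8 kcal/mol: a difference of 4.2 kcal/mol, and the trifluoromethyl member lies lower.

Run the 2-chlorophenyl member's reaction forwards and the trifluoromethyl member's backwards, on paper: the energy of that exchange is the 2-chlorophenyl member's reaction energy less the trifluoromethyl member's.

Between electronic energy and the zero-point-corrected energy the shifts in reaction energy are -4.6 kcal/mol for the trifluoromethyl member, -4.7 kcal/mol for the 2-chlorophenyl member; with its sign, the difference is +4.3 kcal/mol before and +4.2 kcal/mol after the change, 0.1 kcal/mol apart.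

In this class, where 202 pairs of 139 reactions are counted, the median sizes are 4.8 kcal/mol for the shift of a reaction energy and 0.1 kcal/mol for the change of a difference; in eight pairs out of ten the change stays at 0.2 kcal/mol or less; ranking is possible in electronic energy for 150 pairs: in the zero-point-corrected energy the ranking comes out the same in 149, opposite in none, too close to call in 1; this pair is part of that count.

Given a further pair from this class, take the difference as it stands in electronic energy and use that value in the zero-point-corrected energy: eight pairs out of ten stay within 0.2 kcal/mol; in 149 of the 150 ranked pairs the lower member stays the same; single reaction energies are shifted at least twice as much, 4.8 kcal/mol against 0.1 kcal/mol in the median; whether the harmonic treatment is right in itself, these counts do not say.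

This pair's own difference changes by 0.1 kcal/mol between the two settings, within the rule's 0.2 kcal/mol; the trifluoromethyl member stays the lower member, in electronic energy and in the zero-point-corrected energy.

How often such an estimate holds was counted on some computed cases of the class; for further cases it may hold less often.

With the geometries unchanged, a better level, ωB97M-V/def2-TZVP, gives electronic reaction energies of +24.4 kcal/mol for the trifluoromethyl member and +28.9 kcal/mol for the 2-chlorophenyl member.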